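`O=[C:8]1[CH2:4]/[C:3](=C\c2ccccn2)[O:7]1`

What becomes of the bonds C4-C8, O7-C3, C4-C3 and C8-O7 in `O=[C:8]1[CH2:4]/[C:3](=C\c2ccccn2)[O:7]1>>O=[C:8]=[O:7].C(c1ccccn1)=[C:3]=[CH2:4]`?

As drawn, from left to right, this step is a loss of carbon dioxide from a 4-alkylidene beta-lactone to an allene.

Where do these four bonds stand in the reactant, `O=[C:8]1[CH2:4]/[C:3](=C\c2ccccn2)[O:7]1`? They make up its ring. The ring has four members, C3, C4, C8 and O7, and each of the four bonds joins two neighbours in it, all of them single as drawn.

What does each ring atom bear? C8 is a carbonyl carbon: beyond C4 and O7, it carries a double bond to an unlabelled oxygen outside the ring. O7 is the ring oxygen and bears nothing further. C4 is a methylene carbon with two hydrogens. C3 has no hydrogen: beyond C4 and O7, it carries a double bond to an unlabelled carbon outside the ring.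

What lies beyond that outer carbon? It bears one hydrogen and a pyridine ring, attached through the carbon next to the pyridine nitrogen. No atom of the pyridine ring carries a label.

Which bonds are lost? Two bonds break, C4-C8 and O7-C3. These two share no atom, and they stand opposite each other in the ring. The ring opens into two fragments, one holding C8 and O7, the other C3 and C4.

What is new in the products? C8-O7 rises to a double bond, and C8 now bears two double bonds to oxygen in `O=C=O`. C4-C3 rises to a double bond, and C3 now bears two double bonds to carbon in `[CH2:4]=[C:3]=Cc1ccccn1`, with C4 as its methylene end.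

Both barriers are electronic energies in the gas phase, counted from the reactant at its lowest located minimum, on geometries from B3LYP-D3(BJ)/def2-SVP. 51.8 kcal/mol at B3LYP-D3(BJ)/def2-SVP, 47.4 kcal/mol at B3LYP-D3(BJ)/def2-TZVP: this step's barrier moves by -4.4 kcal/mol between the two. Over 39 steps of the class, computed alike, that change has a median of -3.7 kcal/mol; its middle eight tenths run from -4.1 kcal/mol to -3.1 kcal/mol: this step lies under the lower end of that span. For a next step of this class computed alike: add the class's median to the barrier at B3LYP-D3(BJ)/def2-SVP and allow for 0.6 kcal/mol: in eight of ten or more of these steps the sum lay that near the barrier at B3LYP-D3(BJ)/def2-TZVP. For this step the sum is 48.1 kcal/mol and the barrier at B3LYP-D3(BJ)/def2-TZVP 47.4 kcal/mol: 0.7 kcal/mol apart, outside the allowance; taken as it is, the barrier at B3LYP-D3(BJ)/def2-SVP misses that at B3LYP-D3(BJ)/def2-TZVP by 4.4 kcal/mol; this step is itself among the 39 steps counted. With the geometries unchanged, a better level, ωB97M-V/def2-TZVP, gives this step a barrier of 54.6 kcal/mol.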